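The bonds to be made and broken can be read off the reaction as drawn: `C[C:5]#[N+:4][CH2-:7].CN(C)/[CH:8]=[CH:9]/C=O>>CN(C)[C@@H:8]1[CH2:7][N:4]=[C:5](C)[C@H:9]1C=O`. As drawn, from left to right, this step is a 1,3-dipolar cycloaddition of a nitrile ylide to an alkene. Two bonds have to be made, C5-C9 and C7-C8, and none is drawn as broken outright. The ylide `C[C:5]#[N+:4][CH2-:7]` holds three labelled atoms in a row: C5, N4 and C7. C5 bears a methyl group and is joined to N4 by a triple bond as drawn. N4 carries the formal positive charge and has no substituent beyond C5 and C7. C7 is a methylene end with two hydrogens, and it carries the formal negative charge. The alkene `CN(C)/[CH:8]=[CH:9]/C=O` has C8 and C9 as the two carbons of its double bond. C8 bears one hydrogen and a dimethylamino group, attached through nitrogen. C9 bears one hydrogen and a formyl group. As drawn, the dimethylamino and formyl groups stand trans across C9-C8. The two ends of the ylide bond to the two carbons of the alkene: C5 to C9, and C7 to C8. C9-C8 drops to a single bond. The product `CN(C)[C@@H:8]1[CH2:7][N:4]=[C:5](C)[C@H:9]1C=O` is a neutral five-membered ring, closed by the new bonds C5-C9 and C7-C8, with a carbon-nitrogen double bond between N4 and C5. In this ring, C5 bears the methyl group, C9 the formyl group and one hydrogen, and C8 the dimethylamino group and one hydrogen, and C8 and C9 are drawn as stereocentres. In this class two molecules meet at the saddle point; level, geometries and harmonic frequencies: B3LYP-D3(BJ)/def2-SVP; ideal gases, 298.15 K, 1 atm each; barriers count from the separated molecules. Added here are the changes in zero-point energy and thermal enthalpy and the entropy term, which is minus the temperature times the change in entropy. In electronic energy 7.4 kcal/mol, in free energy 20.1 kcal/mol: this reaction's correction comes to +12.7 kcal/mol. By itself the entropy term is +12.7 kcal/mol: two molecules that moved freely are one unit at the saddle point, and that motion is now vibration. In the 104 reactions counted for this class the median correction is +13.2 kcal/mol, four in five from +12.6 kcal/mol to +13.8 kcal/mol; here it lies inside that range. A margin of 0.6 kcal/mol around the electronic barrier plus 13.2 kcal/mol took in at least four in five of these reactions: keep it for a further reaction. Here: 20.6 kcal/mol by the sum, 20.1 kcal/mol by the calculation: 0.5 kcal/mol apart, inside the margin.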